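Question: which bonds are made and broken in `C[C:9]#[N+:5][C-:3](c1ccoc1)[CH:1]=[CH2:6]>>C[C:9]1=[N:5][C:3](c2ccoc2)=[CH:1][CH2:6]1`, and what does this step say about the margin to keep on a further step of its class?

The step drawn here, read from left to right, is a 1,5-electrocyclisation of a C-vinyl nitrile ylide.

C9-C6 is the one new bond, and no drawn bond breaks outright. C9-N5, a triple bond in the reactant, is a double bond in the product. C1-C6 drops to a single bond, and C3-C1 rises to a double bond.

The reactant is an open chain with two formal charges on neighbouring atoms: plus on N5 and minus on C3. N5 stands between C9 and C3. C9 carries a methyl group as its one other partner. C3 carries a furan ring, joined through a beta carbon of that ring, and the vinyl group made of C1 and C6. C1 bears one hydrogen, and C6 is a methylene end.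

The product is a neutral molecule with no formal charge on any atom. Its new five-membered ring holds four carbons and one nitrogen. In that ring, C6 is a methylene carbon bonded to C1 and C9, and C3 bears the furan ring at one end of the new double bond.

The energies are electronic, in the gas phase; each reaction energy is taken between the reactant and the product, each at its lowest located minimum; both levels are run on one set of geometries, from B3LYP-D3(BJ)/def2-SVP.

From B3LYP-D3(BJ)/def2-SVP to ωB97M-V/def2-TZVP this step's reaction energy goes from -43.8 kcal/mol to -53.1 kcal/mol; that is a shift of -9.3 kcal/mol.

For this class (99 counted steps), the median shift is -8.9 kcal/mol, with eight of ten between -9.8 kcal/mol and -7.5 kcal/mol; among those counted, this step lies inside that span.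

For a further step in this class, the reaction energy at ωB97M-V/def2-TZVP is estimated as the one at B3LYP-D3(BJ)/def2-SVP less 8.9 kcal/mol, usually to within 1.4 kcal/mol, that span's farthest reach from its median; it is the shift's spread that the margin measures: how near either level comes to the true value is another matter.

This step by the rule: -43.8 kcal/mol less 8.9 kcal/mol comes to -52.7 kcal/mol; the calculation at ωB97M-V/def2-TZVP has -53.1 kcal/mol, 0.4 kcal/mol away, inside the margin.

How often such an estimate holds was counted on some computed cases of the class; for further cases it may hold less often.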